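The bonds to be made and broken are read off `CC[C:9]#[N+:2][CH-:4]/[CH:5]=[CH:1]/C>>CC[C:9]1=[N:2][CH:4]=[CH:5][C@@H:1]1C`. One bond forms, C9-C1, and none breaks. The open chain runs from C9 through N2, C4 and C5 to C1, and the new bond links its two ends. The product as drawn holds a five-membered ring, made of one nitrogen and four carbons.

Which groups sit on these atoms? C9 bears an ethyl group and is triply bonded to N2, which carries the positive formal charge. C4 carries the negative formal charge and one hydrogen. C1 bears a methyl group and, in the product, is a stereocentre.

What else must be redrawn? C4-C5 rises to a double bond, C5-C1 drops to a single bond, and the carbon-nitrogen triple bond at C9 becomes a double bond. C4-N2 is drawn single on both sides. The step drawn here, read from left to right, is a 1,5-electrocyclisation of a C-vinyl nitrile ylide.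

The drawing leaves the path itself open. How close are C9 and C1 at the saddle point? The optimised transition state has a C9-C1 distance of 2.42 Å at the transition state, and the closed ring has a C9-C1 distance of 1.52 Å at the product end of the path.

How far has the new bond come at that distance? Charges are IAO charges and bond orders are Wiberg bond orders in the IAO basis, at B3LYP-D3(BJ)/def2-SVP. The saddle point carries a C9-C1 bond order of 0.32 at the transition state, and C9-C1 stands at 25% of its change in bond order.

What do the bonds along the chain look like at the same point? The calculation has a C4-C5 bond order of 1.36, a C5-C1 bond order of 1.54 and a C4-N2 bond order of 1.39.

Does charge move at the two ends of the new bond on the way to the saddle point? C9 carries -0.04 e on C9 at the reactant end of the path and then 0.03 e on C9 at the transition state. C1 carries -0.14 e on C1 at the reactant end of the path and then -0.15 e on C1 at the transition state.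

Where between reactant and product does this structure lie, and is anything else met along the way? The transition state is early, and the path has a single stage.

How high is the climb to this structure? Energies are given in electronic energy at ωB97M-V/def2-TZVP//B3LYP-D3(BJ)/def2-SVP in the gas phase and a barrier is counted from the reactant at its lowest located minimum, unless something else is named. Crossing the saddle point costs a 9.8 kcal/mol barrier in electronic energy above the reactant at its lowest located minimum at ωB97M-V/def2-TZVP//B3LYP-D3(BJ)/def2-SVP in the gas phase.

Where does the step end? The closed ring comes with a -48.4 kcal/mol reaction energy in electronic energy between the reactant and the product, each at its lowest located minimum at ωB97M-V/def2-TZVP//B3LYP-D3(BJ)/def2-SVP in the gas phase.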